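On seeing `C(CC[CH2:1][Br:8])[N:2](CCC(C)(C)C)[C@H]1[C@@H](C(=O)C1=O)[C@@H](C(C)=O)c1ccc(cc1)OC>>CC(C)(C)CC[N+:2]1([CH2:1]CCC1)[C@H]1[C@@H](C(=O)C1=O)[C@@H](C(C)=O)c1ccc(cc1)OC.[Br-:8]` the forecaster reasoned that a neutral molecule must develop into a separated cation and bromide in the gas phase. As drawn, the step is a cyclisation in which an amine displaces bromide from its own chain. In the reactant, C1 is the terminal carbon of a four-carbon chain on N2 and bears Br8. N2 also carries a second alkyl chain and a carbon of a four-membered dione ring. The product has a five-membered ring with a formal positive charge on N2, next to a bromide anion. N2-C1 forms and C1-Br8 breaks.

The forecaster judged the charge separation to be the main energetic cost. It reasoned that the tether would spare the cost of bringing the two reacting centres together. Only a few chain rotors should freeze. The primary carbon should be open to backside attack, with a nearly collinear approach and some bending. The carbonyl groups of the dione ring should withdraw electron density and reduce the nucleophilicity of N2. The large polarizable leaving group should ease the ionization, and the departing bromide should gain stabilization from nearby polarized hydrogens and electrophilic dione carbons. The forecaster expected the carbon-bromine bond to be stretched well beyond its normal length. It reasoned that the forming bond would be fairly advanced because an ion pair in the gas phase would need strong bonding at nitrogen to compensate for the charge separation. From this balance the forecaster inferred one value for the free energy barrier and one length for each changing bond.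

The source of the energies and geometries is a neural network potential, OrbMol v2. The zero is the minimum at the start of the path, in gas-phase free energy (Grimme's treatment of low modes, 1 atm and 298 K). The energy profile of this step has a reaction energy of 9.5 kcal/mol between the two end minima, with the products together as an ion pair. The same profile shows a 23.6 kcal/mol barrier. The blind forecast of 27.0 kcal/mol for the barrier was 3.4 kcal/mol too high. The barrier rests on one starting conformer.

The geometry comes next. Bond orders are of Wiberg's kind, computed with GFN2-xTB. The breaking bond appears in the calculation with a C1-Br8 distance of 1.96 Å at the path's reactant end. The optimised structure then shows a C1-Br8 bond order of 0.54 at the saddle point and C1-Br8 at 2.53 Å in the transition structure. The guess of 2.60 Å for C1-Br8 lay 0.07 Å too long.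

The forming bond appears in its finished form with N2-C1 of length 1.53 Å at the path's end. Set against this come an N2-C1 bond order of 0.32 at the saddle point and N2-C1 at 2.07 Å at the saddle. The forecast of 2.05 Å for N2-C1 proved 0.02 Å too short. The potential was trained to match ωB97M-V with def2-TZVPD. The reaction energy is uphill only because nothing solvates the ions in the gas phase: in a polar solvent such a ring closure runs downhill, to the ammonium salt.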